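Four bonds change in `O=[C:3]=[CH:8]F.CC(C)=[C:7]=[O:9]>>CC(C)=[C:7]1[C@H:8](F)[C:3](=O)[O:9]1`: C8-C7 forms, C3-O9 forms, C8-C3 drops to a single bond and C7-O9 drops to a single bond. Nothing comes off, so every atom of both ketenes ends up in the product.

Start with the fluoroketene `O=[C:3]=[CH:8]F`. Its C3 is the central ketene carbon, double-bonded to an oxygen on one side and to C8 on the other, and C8 carries the fluorine and one hydrogen. In the dimethylketene `CC(C)=[C:7]=[O:9]`, C7 is the central carbon, double-bonded to O9 on one side and to the carbon with the two methyl groups on the other.

Each ketene offers two double bonds, so which one does each give up? The drawn product `CC(C)=[C:7]1[O:9][C:3](=O)[C@H:8]1F` answers that. The fluoroketene gives up its carbon-carbon double bond and keeps its carbonyl: C8-C3 drops to a single bond, and the oxygen on C3 stays a carbonyl oxygen. The dimethylketene gives up its carbonyl: C7-O9 drops to a single bond, and the double bond from C7 to the carbon with the two methyl groups stays, now outside the ring.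

Follow the ring of the product round: C7, C8, C3, O9 and back to C7, four atoms in all. O9 is the ring oxygen of a lactone, bonded to C3 and C7, and C3 is its carbonyl carbon. With the double bond on C7, the lactone is also an enol ester. C8 now carries four different groups: hydrogen, fluorine, C3 and C7. The product as drawn has one defined hand at that centre.

How high is the pass between the complex of the two ketenes and this ring?

Energies are electronic, at B3LYP-D3(BJ)/def2-SVP; the barrier is counted from the complex of the two partners; each number in a solvent rests on single points at the gas-phase geometries and is set against the gas phase; 0.5 kcal/mol or less counts as about the same. For this step the calculation finds a barrier of 16.5 kcal/mol in the gas phase. Acetonitrile lowers the barrier by 0.4 kcal/mol in the conductor-like model and lowers it by 0.8 kcal/mol in SMD: the first counts as about the same as in the gas phase. Toluene lowers the barrier by 0.2 kcal/mol in the conductor-like model and lowers it by 0.5 kcal/mol in SMD: both count as about the same as in the gas phase. Between the two solvents in the conductor-like model the barrier differs by 0.2 kcal/mol, which counts as about the same. Charges are IAO charges. The labelled atoms as drawn are C3, C7, C8 and O9: C8-C7 and C3-O9 form, and C8-C3 and C7-O9 each drop to a single bond. The labelled atoms bear about as much charge, whatever its sign, at the transition state as at the reactant end of the path. Take 100 steps computed alike whose labelled atoms bear about as much charge, signs aside, at the transition state: acetonitrile in the conductor-like model lowers the barrier in 51 of them, leaves it about the same in 33 and raises it in 16; this step is among the 33 with about the same barrier; in SMD acetonitrile lowers this step's barrier.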